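The forecaster saw the structures, the list of bonds that change, the level and the medium, and it saw no number from the calculation. That is about what a chemist has when a colleague slides a scheme across the desk. The step on that scheme is `C[C:9](N)([CH:7]=O)[CH2:1][NH2:2]>>C[C:9](N)=[CH2:1].O=[CH:7][NH2:2]`.

Start with the drawing. C9 carries a methyl group, an amino group, the formyl carbon C7 and the methylene carbon C1, and C1 carries the primary amine nitrogen N2. On the right-hand side two molecules stand where one stood. C9 and C1 are joined by a double bond, with the methyl and amino groups still on C9, and N2 now sits on C7, which keeps its oxygen and its hydrogen. So N2-C7 forms, C9-C7 breaks, C1-N2 breaks and C9-C1 rises to a double bond. The reacting atoms form a ring of four atoms in the transition state, running C1, N2, C7, C9 and back to C1.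

The forecaster pictured N2 swinging over to C7 and attacking the carbonyl with its lone pair. It thought the carbonyl oxygen would take up electrons as the C9-C7 bond stretched. The amino group on C9 was expected to feed electron density into C9. The forecaster reasoned that this polar character would bring the barrier down against a nonpolar four-centre process. It reasoned too that the four-atom ring and two sigma bonds to break would push the barrier back up. The forecaster guessed a figure for the barrier from that balance. The forecaster judged the nitrogen attack to be the driving event. It expected N2-C7 to be quite far along at the transition state and C9-C7 to be only partway broken, and it guessed a length for each. Bond making and bond breaking should be roughly balanced in progress, so the forecaster judged the transition state to be central.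

Now to the calculation, beginning with the height of the climb. Unless something else is named, an energy here is an electronic energy at M06-2X/def2-TZVP on geometries from B3LYP-D3(BJ)/def2-SVP in the gas phase, and a barrier is counted from the minimum at the reactant end of the path. For this step the calculation gives a barrier of 63.9 kcal/mol in electronic energy above the minimum at the reactant end of the path at M06-2X/def2-TZVP//B3LYP-D3(BJ)/def2-SVP in the gas phase. The blind forecast of 42.0 kcal/mol for the barrier in electronic energy above the minimum at the reactant end of the path at M06-2X/def2-TZVP//B3LYP-D3(BJ)/def2-SVP in the gas phase came out 21.9 kcal/mol too low. The step as a whole comes to a -5.5 kcal/mol reaction energy in electronic energy between the minima at the two ends of the path at M06-2X/def2-TZVP//B3LYP-D3(BJ)/def2-SVP in the gas phase.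

With the height settled, the structure deserves a slow look, one bond at a time. The new bond makes a good yardstick. It settles at an N2-C7 distance of 1.36 Å at the product end of the path. Between the two ends stands an N2-C7 distance of 1.55 Å at the transition state. The forecast of 1.65 Å for N2-C7 came out 0.10 Å too long, which counts as a hit. Over at the bond that lets go of C7, the path opens with a C9-C7 distance of 1.53 Å at the reactant end of the path and then reaches a C9-C7 distance of 1.85 Å at the transition state. The forecast of 2.10 Å for C9-C7 came out 0.25 Å too long. That leaves the old link from the nitrogen to C1, which opens with a C1-N2 distance of 1.46 Å at the reactant end of the path and then reaches a C1-N2 distance of 1.99 Å at the transition state.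

Lengths are one view of this structure, and bond orders are a second. The charges are IAO charges and the bond orders are of Wiberg's kind, in the IAO basis, at B3LYP-D3(BJ)/def2-SVP. Around the ring come an N2-C7 bond order of 0.83 at the transition state and a C9-C7 bond order of 0.53. Completing the ring are a C1-N2 bond order of 0.45 and a C9-C1 bond order of 1.23. The bond order of C1-N2 at the transition state, 0.45, is smaller than that of C9-C7, 0.53.

The two atoms that make the new bond can also be followed by charge. They start with -0.56 e on N2 at the reactant end of the path and 0.26 e on C7. Next come -0.46 e on N2 at the transition state and 0.26 e on C7.

Last comes the question of how far each bond has come. For the new bond, N2-C7 stands at 66% of its change in bond order. For the bond that lets go of C7, C9-C7 stands at 43% of its change in bond order. For the old link to the nitrogen, C1-N2 stands at 56% of its change in bond order. N2-C7 is further along than C9-C7 at the transition state. As for the sequence, along the path N2-C7 changes before C9-C7. On average the three forming and breaking bonds stand at 55% of their change in bond order at the transition state. The blind forecast that the transition state would be central holds: the transition state is central.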